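In `C[C@@H:8]([CH:9]=[CH2:4])[CH2:5][C:1](C(F)(F)F)=[CH2:6]>>C/[CH:8]=[CH:9]\[CH2:4][CH2:6][C:1](C(F)(F)F)=[CH2:5]` the bond C4-C6 has to be made and the bond C8-C5 has to be broken. The reactant carries a methyl group on C8 and a trifluoromethyl group on C1. The drawn double bonds change places as well: C4-C9 drops to a single bond and C9-C8 rises to a double bond, while C1-C6 drops to a single bond and C5-C1 rises to a double bond. As drawn, from left to right, this step is a Cope rearrangement.

Where was the saddle point of this step found? It and the minima on both sides were optimised at B3LYP-D3(BJ)/def2-SVP, and every other level is a single point on those geometries.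

What shape do the reacting atoms take at that saddle point? They form a ring of six atoms, a boat: the six lie roughly as in the boat form of cyclohexane, not as in its chair form.

What does a change of level do to the barrier of this one saddle point, and by how much? The setting, unless another is named: electronic energy, B3LYP-D3(BJ)/def2-SVP, the gas phase, with a barrier measured from the reactant at its lowest located minimum.

The geometry's own level carries a dispersion term, and that term comes up for inspection now. At B3LYP-D3(BJ)/def2-SVP, in electronic energy, the D3(BJ) dispersion term lowers the barrier, counted from the reactant at its lowest located minimum, by 3.0 kcal/mol.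

Now the basis set alone is exchanged. Set against B3LYP-D3(BJ)/def2-SVP, B3LYP-D3(BJ)/6-31G(d)//B3LYP-D3(BJ)/def2-SVP moves the barrier, counted from the reactant at its lowest located minimum, by 0.1 kcal/mol: the two values count as about the same; both barriers are in electronic energy in the gas phase.

The level M06-2X/6-31G(d) takes another functional on that basis set. Set against B3LYP-D3(BJ)/def2-SVP, M06-2X/6-31G(d)//B3LYP-D3(BJ)/def2-SVP raises the barrier, counted from the reactant at its lowest located minimum, by 5.2 kcal/mol; both barriers are in electronic energy in the gas phase.

The level ωB97X-D/6-311+G(d,p) brings another functional and another basis set. Set against B3LYP-D3(BJ)/def2-SVP, ωB97X-D/6-311+G(d,p)//B3LYP-D3(BJ)/def2-SVP raises the barrier, counted from the reactant at its lowest located minimum, by 6.9 kcal/mol; both barriers are in electronic energy in the gas phase.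

How high is the barrier itself at each of these levels? With the saddle point and the minima on both sides kept as optimised at B3LYP-D3(BJ)/def2-SVP, the barrier in electronic energy above the reactant at its lowest located minimum in the gas phase comes to 38.4 kcal/mol at B3LYP-D3(BJ)/def2-SVP, 41.4 kcal/mol at B3LYP/def2-SVP, 38.3 kcal/mol at B3LYP-D3(BJ)/6-31G(d), 43.6 kcal/mol at M06-2X/6-31G(d) and 45.3 kcal/mol at ωB97X-D/6-311+G(d,p).

What energy separates the reactant from the product, taking the levels in the same order? The step comes out with a reaction energy that comes to -2.2 kcal/mol between the reactant and the product, each at its lowest located minimum, in electronic energy at B3LYP-D3(BJ)/def2-SVP in the gas phase. Beside it stands a reaction energy that comes to -2.1 kcal/mol between the reactant and the product, each at its lowest located minimum, in electronic energy at B3LYP/def2-SVP//B3LYP-D3(BJ)/def2-SVP in the gas phase. Next comes a reaction energy that comes to -2.3 kcal/mol between the reactant and the product, each at its lowest located minimum, in electronic energy at B3LYP-D3(BJ)/6-31G(d)//B3LYP-D3(BJ)/def2-SVP in the gas phase. Then comes a reaction energy that comes to -1.8 kcal/mol between the reactant and the product, each at its lowest located minimum, in electronic energy at M06-2X/6-31G(d)//B3LYP-D3(BJ)/def2-SVP in the gas phase. The series closes with a reaction energy that comes to -1.4 kcal/mol between the reactant and the product, each at its lowest located minimum, in electronic energy at ωB97X-D/6-311+G(d,p)//B3LYP-D3(BJ)/def2-SVP in the gas phase.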